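`C[N+:8]([B-:7](F)(F)[CH2:1][CH:9]=[CH2:2])=[CH2:4]`

Notes to self: one saddle point, several barriers. The ring to keep in view has six atoms, B7, C1, C9, C2, C4 and N8, and the drawing holds all of them: `C[N+:8]([B-:7](F)(F)[CH2:1][CH:9]=[CH2:2])=[CH2:4]>>C[N:8]([B:7](F)F)[CH2:4][CH2:2][CH:9]=[CH2:1]`. In the reactant B7 bears the negative formal charge and holds two fluorines, C1 and N8. N8 bears the positive formal charge, holds a methyl group and is double-bonded to C4. C9 and C2 are the double bond of the allyl group.

As drawn, from left to right, this step is a transfer of the allyl group from boron to the imine carbon within the adduct of an allylborane with an imine, over a ring of six, giving an aminoborane.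

Going round the ring to the product, C2-C4 forms and C1-B7 breaks. C9-C1 rises to a double bond, C2-C9 drops to a single bond, and N8-C4 drops to a single bond. The product carries neither formal charge.

Open points for this step: how high does the saddle point lie, and how far does that height depend on the kind of energy quoted?

Ground rule for everything below: unless something else is named, barriers are counted from the reactant at its lowest located minimum and given in electronic energy, in the gas phase, at ωB97M-V/def2-TZVP//B3LYP-D3(BJ)/def2-SVP. The six reacting atoms stand as a chair at the saddle point, and the bare number for it is a barrier that comes to 8.7 kcal/mol above the reactant at its lowest located minimum, in electronic energy at ωB97M-V/def2-TZVP//B3LYP-D3(BJ)/def2-SVP in the gas phase.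

Walking through the kinds of energy, zero-point energy is the first stop, where the saddle point shows a barrier that comes to 9.1 kcal/mol above the reactant at its lowest located minimum, in electronic energy with zero-point energy at ωB97M-V/def2-TZVP//B3LYP-D3(BJ)/def2-SVP in the gas phase. Then comes a barrier that comes to 8.3 kcal/mol above the reactant at its lowest located minimum, in enthalpy at ωB97M-V/def2-TZVP//B3LYP-D3(BJ)/def2-SVP in the gas phase. Next comes a barrier that comes to 10.4 kcal/mol above the reactant at its lowest located minimum, in free energy (harmonic, 1 atm) at ωB97M-V/def2-TZVP//B3LYP-D3(BJ)/def2-SVP in the gas phase. Going from electronic energy to free energy (harmonic, 1 atm) at B3LYP-D3(BJ)/def2-SVP in the gas phase raises the barrier, counted from the reactant at its lowest located minimum, by 1.7 kcal/mol. The low-mode treatment gives a barrier that comes to 10.1 kcal/mol above the reactant at its lowest located minimum, in free energy (low modes after Grimme, 1 atm) at ωB97M-V/def2-TZVP//B3LYP-D3(BJ)/def2-SVP in the gas phase.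

The standard state of a free energy for dissolved species is the reference concentration, a fixed amount of substance per litre, at which each species is taken to stand. On that reference the harmonic treatment gives a barrier that comes to 10.4 kcal/mol above the reactant at its lowest located minimum, in free energy (harmonic, 1 M) at ωB97M-V/def2-TZVP//B3LYP-D3(BJ)/def2-SVP in the gas phase. The low-mode treatment on the same reference gives a barrier that comes to 10.1 kcal/mol above the reactant at its lowest located minimum, in free energy (low modes after Grimme, 1 M) at ωB97M-V/def2-TZVP//B3LYP-D3(BJ)/def2-SVP in the gas phase.

Where does the step lead? The step has a reaction energy that comes to -23.6 kcal/mol between the minima at the two ends of the path, in electronic energy at B3LYP-D3(BJ)/def2-SVP in the gas phase. It also has a reaction energy that comes to -24.6 kcal/mol between the minima at the two ends of the path, in electronic energy at ωB97M-V/def2-TZVP//B3LYP-D3(BJ)/def2-SVP in the gas phase.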